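Every bond survives the step, and the start and the end carry an identical drawing. Compound P, `c1(c[c:7]([c:4](-[n:1]2[c:3]3c(n[c:5]2[S:6]Cc2c(F)cccc2Cl)CCC[C@H]3c2cc(OC)c(Cl)cc2)[cH:2]c1)F)F`, joins an imidazole ring to a difluorophenyl ring through N1-C4, while compound Q, `C1[C@@H](N)C[C@H](C)N1c1[n:14][c:10]2n(c(c([cH:13][c:16]2-[c:12]2[c:11](F)cc(c[cH:9]2)F)C(O)=O)=O)cc1F`, joins a fused bicyclic core with nitrogen at its ring junction to a difluorophenyl ring through C16-C12. In each the step is a turn around the bond linking two aromatic rings, by way of the flat form. The fluorinated ring is alike in both drawings, with its other fluorine opposite the axis, and its axis atom is a ring carbon in each. The partner end differs: a ring nitrogen carries the axis in compound P, and a ring carbon carries it in compound Q. The energies and structures were produced by the neural network potential OrbMol v2. Of the four atoms beside the axis of compound P, C3 belongs to a fused ring, C5 bears a sulfur substituent, C2 bears a hydrogen and C7 bears a fluorine. That fused ring is a saturated carbocycle holding a chloromethoxyphenyl group, and the sulfur carries a benzyl group with fluorine and chlorine on its ring. Next to the axis of compound Q, C10 belongs to a fused ring, C13 bears a hydrogen, C11 bears a fluorine and C9 bears a hydrogen. The core around that axis holds a lactam carbonyl, a carboxylic acid on the carbon next to C13, a ring fluorine and a pyrrolidine ring bearing methyl and amino groups. The lists of neighbours coincide on the fluorinated ring and part at C5 and C13. The potential was built to copy ωB97M-V with def2-TZVPD. Compound P is taken first, then compound Q. Gas-phase electronic energy is meant, measured from the starting form. The step requires a climb of 24.6 kcal/mol to the saddle point for compound P. Each barrier comes from one starting conformer only. The angle between the two ring planes of compound P goes from about 70° at the start to 2° in the transition state and to about 80° at the end. At the saddle point C5 of compound P faces C2 and C3 faces C7. Where C5 of compound P passes C2, S6···H2 closes to 2.21 Å in the transition state. Counted from the start, the final form of compound P is 3.5 kcal/mol higher. Going through the plane brings C10 of compound Q past C9 and C13 past C11. The twist about C16-C12 of compound Q moves from about 55° through 0° at the saddle point to about 60°. On the edge where C10 of compound Q faces C9, the closest contact at the transition state is N14···H9 at 2.05 Å. That passage costs an 8.4 kcal/mol barrier for compound Q. The end of compound Q lies at 0.2 kcal/mol against the start, which counts as level. Each molecule has one computed saddle point here, and more may exist. The two climbs can now be set side by side. Compound Q passes over a barrier 16.2 kcal/mol lower than that of compound P. The axis atoms, the partner rings and the groups they carry all vary between the drawings. These are different molecules, so a gap in barrier need not come from the axis alone.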